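`O=c1o[cH:7][cH:1][c:2](-c2ccccc2)[cH:3]1.[CH:4]#[CH:6]>>O=C1O[C@@H:7]2[CH:1]=[C:2](c3ccccc3)[C@H:3]1[CH:4]=[CH:6]2`

`O=c1o[cH:7][cH:1][c:2](-c2ccccc2)[cH:3]1.CO[C:6]#[CH:4]>>CO[C:6]1=[CH:4][C@@H:3]2C(=O)O[C@H:7]1[CH:1]=[C:2]2c1ccccc1`

Each of the two reactions drawn here, read from left to right, is a Diels-Alder reaction of a 2-pyrone with an alkyne.

The hydrogen member and the methoxy member differ in one group, the group on C6: a hydrogen atom in the hydrogen member, a methoxy group in the methoxy member. The pyrone is the same in both, a six-membered unsaturated lactone ring that carries a phenyl group. Around that ring, C3 is bonded to the carbonyl carbon and C7 to the ring oxygen, while C2 and C1 link C3 to C7, with the phenyl group on C2. The alkyne partner is ethyne in the hydrogen member and methoxyethyne in the methoxy member, and its triple bond is C4-C6. Both reactions form two bonds, C3-C4 and C7-C6, and no bond breaks. C2-C1 rises to a double bond, C3-C2 and C1-C7 drop to single bonds, and C4-C6 is a double bond in each product. The methoxy group stands directly on C6, one end of a new bond, and its partner atom C4 carries hydrogen. Each product is a bridged bicyclic lactone with C3 and C7 as bridgeheads, linked through C4 and C6, through C2 and C1, and through the carbonyl carbon and the ring oxygen.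

Which barrier is the lower is said only for gaps over 1.0 kcal/mol; both members' barriers are counted from the separated molecules; the geometries come from B3LYP-D3(BJ)/def2-SVP for both levels; all barriers here are electronic energies in the gas phase.

The hydrogen member comes to a barrier of 18.9 kcal/mol at B3LYP-D3(BJ)/def2-SVP, the methoxy member to one of 17.9 kcal/mol, a gap of 1.0 kcal/mol: too close to call.

The hydrogen member's barrier stands at 23.1 kcal/mol and the methoxy member's at 21.8 kcal/mol at ωB97M-V/def2-TZVP; the methoxy member's is the lower by 1.3 kcal/mol.

Going from B3LYP-D3(BJ)/def2-SVP to ωB97M-V/def2-TZVP, the barrier of the hydrogen member moves by +4.2 kcal/mol, that of the methoxy member by +3.9 kcal/mol; with its sign, as the methoxy member's barrier less the hydrogen member's, the gap reads -1.0 kcal/mol and then -1.3 kcal/mol: a move of 0.3 kcal/mol.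

Over 533 counted pairs, made of 315 reactions of this class, barriers move by 4.6 kcal/mol in the median, gaps by 0.6 kcal/mol, each taken without its sign; in eight of ten pairs the gap moves by 1.4 kcal/mol at most; 344 of the pairs have a gap that is called at B3LYP-D3(BJ)/def2-SVP: at ωB97M-V/def2-TZVP the order is kept in 251 of these, turned round in 14 and too close to call in 79; the count holds this pair too.

Turning to a further pair of the class, carry the gap over from B3LYP-D3(BJ)/def2-SVP to ωB97M-V/def2-TZVP unchanged and allow 1.4 kcal/mol, which covers eight cases of ten; a single barrier is another matter: its median move, 4.6 kcal/mol, is at least twice the gap's, 0.6 kcal/mol; none of these numbers says how accurate either level is.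

This pair's own move of the gap, 0.3 kcal/mol, lies within the 1.4 kcal/mol of eight in ten; too close to call at B3LYP-D3(BJ)/def2-SVP, the pair's order is called at ωB97M-V/def2-TZVP: the methoxy member has the lower barrier.

How often such an estimate holds was counted on some computed cases of the class; for further cases it may hold less often.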